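`C/[C:3](C1CC1)=[S+:2]\[O-:1].FC(F)(F)[C:4]#[CH:8]`

A methyl group and a cyclopropyl group sit on C3 of one reacting molecule, and a trifluoromethyl group sits on C4 of the other, in the reaction `C/[C:3](C1CC1)=[S+:2]\[O-:1].FC(F)(F)[C:4]#[CH:8]>>C[C@@:3]1(C2CC2)[S:2][O:1][CH:8]=[C:4]1C(F)(F)F`. As drawn, from left to right, this step is a 1,3-dipolar cycloaddition of a sulfine (a thiocarbonyl oxide) to an alkyne. The sulfine, `C/[C:3](=[S+:2]\[O-:1])C1CC1`, has its carbon C3 doubly bonded to S2, and the two remaining bonds of C3 go to the methyl group and to a carbon of the three-membered cyclopropyl ring. S2 carries a formal positive charge and is joined by a single bond to the terminal O1, which carries a formal negative charge. The alkyne, `[CH:8]#[C:4]C(F)(F)F`, is terminal: C8 bears one hydrogen, C4 bears the trifluoromethyl group, and a triple bond joins the two carbons. Two bonds form. C3-C4 links the sulfine carbon to the alkyne carbon that holds the trifluoromethyl group, and O1-C8 links the sulfine oxygen to the alkyne carbon that holds the hydrogen. C3-S2 drops to a single bond, and the triple bond C4-C8 is a double bond in the product. At the transition state, the reacting atoms form a ring of five atoms. The product, `C[C@@:3]1(C2CC2)[S:2][O:1][CH:8]=[C:4]1C(F)(F)F`, holds a new five-membered ring of one sulfur, one oxygen and three carbons, and its sulfur and oxygen carry formal charges of zero. C3 now bears the methyl group, the cyclopropyl group, S2 and C4, and it is drawn as a stereocentre. C8 keeps its hydrogen and is bonded to O1, while the trifluoromethyl group on C4 stands next to the substituents on C3. Geometries from B3LYP-D3(BJ)/def2-SVP; on them electronic energies in the gas phase, barriers from the separated molecules. This step's barrier is 7.3 kcal/mol at B3LYP-D3(BJ)/def2-SVP and 18.2 kcal/mol at ωB97M-V/def2-TZVP: it moves by +10.9 kcal/mol. In its class, 511 steps computed alike, the same change comes to +10.6 kcal/mol in the median and to between +9.5 kcal/mol and +11.7 kcal/mol in eight of ten: this step lies inside that span. A next step of this class computed alike: its barrier at B3LYP-D3(BJ)/def2-SVP plus the class's median, give or take 1.1 kcal/mol, is what to expect at ωB97M-V/def2-TZVP: it held in eight of ten or more of these steps. For this step too the sum came within the allowance: 17.9 kcal/mol, 0.3 kcal/mol from its barrier at ωB97M-V/def2-TZVP.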